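`COC(=O)[N:9]=[N+:5]=[N-:4].C[CH:2]=[CH2:1]>>COC(=O)[N:9]1[N:5]=[N:4][C@H:2](C)[CH2:1]1`

`COC(=O)[N:9]=[N+:5]=[N-:4].COC(=O)[CH:2]=[CH2:1]>>COC(=O)[N:9]1[N:5]=[N:4][C@@H:2](C(=O)OC)[CH2:1]1`

One class holds both reactions shown: taken from left to right as drawn, either one is a 1,3-dipolar cycloaddition of an azide to an alkene.

The single change between the two drawn reactions is the group on C2: the methyl member has a methyl group there, the methoxycarbonyl member a methoxycarbonyl group. On the left-hand side of each reaction stand two separate molecules. One is the same azide in both members, its three nitrogens running N9, N5, N4, with a methoxycarbonyl group of its own on N9. The other is an alkene with the double bond C1-C2, where C1 is a methylene end and C2 carries the varied group. On the right-hand side of each reaction stands one molecule, containing a five-membered ring of N9, N5, N4, C2 and C1. In both members, two bonds form: N9-C1 and N4-C2. N9-N5 drops to a single bond, and C1-C2 drops to a single bond. The varied group is attached directly to C2 on both sides, and C2 is an atom whose bonds change. On the left-hand side, that atom is an alkene carbon; on the right-hand side, it is the ring carbon bonded to N4 and C1.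

Only the level changes; the reaction energies stay electronic and in the gas phase; reaction energies are ranked with their signs, the more negative being the lower, and not ranked at 1.0 kcal/mol or less apart; right-hand side less left-hand side, taken between the separate, relaxed molecules of the two sides: that is either member's reaction energy; the same structures, those optimised at B3LYP-D3(BJ)/def2-SVP, are used at both levels.

Taken at B3LYP-D3(BJ)/def2-SVP, the reaction energy is -30.3 kcal/mol in the methyl member's case and -26.4 kcal/mol in the methoxycarbonyl member's; the methyl member's reaction energy is the lower of the two, by 3.9 kcal/mol.

At ωB97M-V/def2-TZVP, -32.2 kcal/mol is computed as the reaction energy of the methyl member, -28.3 kcal/mol as that of the methoxycarbonyl member: the methyl member is lower in reaction energy by 3.9 kcal/mol.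

The difference, the methoxycarbonyl member's reaction energy less the methyl member's, is what a formal exchange would cost or give: the methoxycarbonyl member's reaction forwards together with the methyl member's backwards.

From B3LYP-D3(BJ)/def2-SVP to ωB97M-V/def2-TZVP, -1.9 kcal/mol is the shift of the methyl member's reaction energy and -1.9 kcal/mol that of the methoxycarbonyl member's; the difference is +3.9 kcal/mol both times: unchanged to the tenth.

For this class the count runs over 837 pairs, which draw on 758 reactions: a pair's difference changes by a median of 0.4 kcal/mol, against 2.8 kcal/mol for a reaction energy alone, both as sizes; in eight pairs out of ten the change is 1.0 kcal/mol or less; for the 574 pairs that can be ranked at B3LYP-D3(BJ)/def2-SVP, the ranking at ωB97M-V/def2-TZVP is the same in 482, reversed in 3 and too close to call in 89; the pairs counted for the class include this pair.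

Looking ahead to the next pair of this class, the difference at B3LYP-D3(BJ)/def2-SVP is kept as the estimate at ωB97M-V/def2-TZVP, with 1.0 kcal/mol either way covering eight cases out of ten; the lower member stays the lower in 482 of 574 pairs that can be ranked; single reaction energies are shifted at least twice as much, 2.8 kcal/mol against 0.4 kcal/mol in the median; whether either level is right in itself, these counts do not say.

The rule holds exactly here: the difference is the same to the tenth at both settings; the ranking is the same both times: the methyl member lies lower at B3LYP-D3(BJ)/def2-SVP and at ωB97M-V/def2-TZVP.

How often such an estimate holds was counted on some computed cases of the class; for further cases it may hold less often.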